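Which bonds have to be made and broken between the labelled atoms in `COC(=O)C[C:1]([N-:3][N+:9]#[C:2]C)=[O:5]>>COC(=O)C[c:1]1[n:3][n:9][c:2](C)[o:5]1`, and what does the barrier of this step come to in two kinds of calculation?

As drawn, from left to right, this step is a ring closure of an N-acyl nitrile imine to a 1,3,4-oxadiazole.

C2-O5 is the one bond that has to be made, and no bond between the labelled atoms has to be broken outright; the other three changes are changes of bond order. In the reactant, C2 carries a methyl group and is joined to N9 by a triple bond. N9 bears the formal positive charge and is joined by a single bond to N3, which bears the formal negative charge. N3 is joined by a single bond to C1, a carbonyl carbon. C1 holds O5 by a double bond, and its remaining substituent is a methylene group that leads on to a methyl ester. The molecule as a whole is neutral. The atoms C2, N9, N3, C1 and O5 form an open chain of five, with C2 and O5 at its ends, so a bond between these two closes a five-membered ring. No hydrogen moves in this step, and neither the methyl group on C2 nor the methylene group on C1 carries a bond that changes. In the same step C1-O5 drops to a single bond, N3-C1 rises to a double bond, and C2-N9, a triple bond in the reactant, is drawn as a double bond in the product. The product is a neutral ring with no formal charges, in which O5 now bridges C1 and C2, C1 bears the methylene group with its ester, and C2 bears the methyl group.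

The geometries come from B3LYP-D3(BJ)/def2-SVP; the barriers, electronic energies in the gas phase, count from the reactant at its lowest located minimum. At B3LYP/def2-SVP this step's barrier is 7.6 kcal/mol, at B3LYP-D3(BJ)/def2-SVP 6.8 kcal/mol: a move by -0.8 kcal/mol. In its class, 97 steps computed alike, the same change comes to -1.1 kcal/mol in the median and to between -1.2 kcal/mol and -0.8 kcal/mol in eight of ten: this step lies at the upper edge of that span. In eight of ten or more of these steps the class's median, added to the barrier at B3LYP/def2-SVP, gave the barrier at B3LYP-D3(BJ)/def2-SVP to within 0.3 kcal/mol: on a next step of the class computed alike allow for that much. For this step too the sum came within the allowance: 6.5 kcal/mol, 0.3 kcal/mol from its barrier at B3LYP-D3(BJ)/def2-SVP; with nothing added the two barriers lie 0.8 kcal/mol apart; this step is itself among the 97 steps counted.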